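Let us begin with the ring of six atoms in which the bonds change. Four of them come from the diene `Cl[C:3]1=[CH:2][CH:7]=[CH:6]C1`: C3, C2, C7 and C6. Two come from the alkene `CNC(=O)[CH:4]=[CH2:5]`: C4 and C5. On the board we mark what the drawing tells us. C3 carries the chlorine, and C6 is the other end of the diene; a methylene joins these two ends in a five-membered ring. C4 carries the amide group, and C5 is the methylene end of the alkene.

Two new bonds have to form, and C4 and C5 can pair with the diene ends in two ways. On the meta paths C3-C5 forms and C6-C4 forms, as in `Cl[C:3]1=[CH:2][CH:7]=[CH:6]C1.CNC(=O)[CH:4]=[CH2:5]>>CNC(=O)[C@@H:4]1[C@H:6]2C[C@:3](Cl)([CH:2]=[CH:7]2)[CH2:5]1`. On the ortho paths C3-C4 forms and C6-C5 forms, as in `Cl[C:3]1=[CH:2][CH:7]=[CH:6]C1.CNC(=O)[CH:4]=[CH2:5]>>CNC(=O)[C@@H:4]1[C@:3]2(Cl)C[C@@H:6]([CH:7]=[CH:2]2)[CH2:5]1`. The rest of the bookkeeping is shared: C2-C7 rises to a double bond, while C3-C2, C7-C6 and the alkene bond C5-C4 each drop to a single bond. Each pairing also goes by two names, endo and exo. That gives us four paths and four products from one pair of molecules: endo meta, `CNC(=O)[C@H]1C[C@@]2(Cl)C=C[C@@H]1C2`; exo ortho, `CNC(=O)[C@H]1C[C@@H]2C=C[C@@]1(Cl)C2`; exo meta, `CNC(=O)[C@@H]1C[C@@]2(Cl)C=C[C@@H]1C2`; endo ortho, `CNC(=O)[C@@H]1C[C@@H]2C=C[C@@]1(Cl)C2`.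

What do we want to know? How long are the two new bonds at each saddle point? We keep one measure of progress on the board: bond orders are Wiberg bond orders in the IAO basis, at B3LYP-D3(BJ)/def2-SVP. How far has each new bond come? How high does each barrier stand? And which matters here, the meta or ortho pairing, or the endo and exo names?

Take the endo meta path, with C3-C5 and C6-C4 as the new bonds. In the optimised structure, C6-C4 at the transition state of the endo meta path, 2.34 Å, is longer than C3-C5, 2.12 Å. How far has each come in bond order? C3-C5 stands at 43% of its change in bond order at the transition state of the endo meta path, and C6-C4 stands at 32% of its change in bond order. Before any height goes on the board, we agree on the convention: energies are given in electronic energy at ωB97M-V/def2-TZVP//B3LYP-D3(BJ)/def2-SVP in the gas phase, unless something else is named, and a barrier is counted from the separated molecules. The climb to this saddle point comes out as a 13.6 kcal/mol barrier in electronic energy above the separated molecules at ωB97M-V/def2-TZVP//B3LYP-D3(BJ)/def2-SVP in the gas phase on the endo meta path. The whole step comes with a reaction energy of -31.7 kcal/mol in electronic energy between the separate, relaxed molecules of the two sides at ωB97M-V/def2-TZVP//B3LYP-D3(BJ)/def2-SVP in the gas phase on the endo meta path.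

Now the exo ortho path, with C3-C4 and C6-C5 as the new bonds. Computed, C3-C4 at the transition state of the exo ortho path, 2.40 Å, is longer than C6-C5, 2.09 Å. We ask the same thing about bond order: C3-C4 stands at 30% of its change in bond order at the transition state of the exo ortho path, and C6-C5 stands at 46% of its change in bond order. Here we write down a 12.6 kcal/mol barrier in electronic energy above the separated molecules at ωB97M-V/def2-TZVP//B3LYP-D3(BJ)/def2-SVP in the gas phase on the exo ortho path. For the product side we note a reaction energy of -33.1 kcal/mol in electronic energy between the separate, relaxed molecules of the two sides at ωB97M-V/def2-TZVP//B3LYP-D3(BJ)/def2-SVP in the gas phase on the exo ortho path.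

Back to the meta pairing, this time under the exo name. In the calculation, C6-C4 at the transition state of the exo meta path, 2.32 Å, is longer than C3-C5, 2.13 Å. On bond order, C3-C5 stands at 43% of its change in bond order at the transition state of the exo meta path, and C6-C4 stands at 33% of its change in bond order. Beside the others goes a 13.6 kcal/mol barrier in electronic energy above the separated molecules at ωB97M-V/def2-TZVP//B3LYP-D3(BJ)/def2-SVP in the gas phase on the exo meta path. Its product side comes with a reaction energy of -32.5 kcal/mol in electronic energy between the separate, relaxed molecules of the two sides at ωB97M-V/def2-TZVP//B3LYP-D3(BJ)/def2-SVP in the gas phase on the exo meta path.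

That leaves the endo ortho path. For its saddle point, C6-C5 at the transition state of the endo ortho path, 2.10 Å, is shorter than C3-C4, 2.36 Å. As for bond order, C3-C4 stands at 30% of its change in bond order at the transition state of the endo ortho path, and C6-C5 stands at 45% of its change in bond order. The board now gets an 11.8 kcal/mol barrier in electronic energy above the separated molecules at ωB97M-V/def2-TZVP//B3LYP-D3(BJ)/def2-SVP in the gas phase on the endo ortho path. The whole step here carries a reaction energy of -33.2 kcal/mol in electronic energy between the separate, relaxed molecules of the two sides at ωB97M-V/def2-TZVP//B3LYP-D3(BJ)/def2-SVP in the gas phase on the endo ortho path.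

Now we stand back and read all four at once. The four barriers cover a range of 1.8 kcal/mol between the lowest and the highest value of the barrier in electronic energy above the separated molecules at ωB97M-V/def2-TZVP//B3LYP-D3(BJ)/def2-SVP in the gas phase in the series. What happens as we cross the fork on the endo side? Going from the endo meta path to the endo ortho path lowers the barrier in electronic energy above the separated molecules at ωB97M-V/def2-TZVP//B3LYP-D3(BJ)/def2-SVP in the gas phase by 1.8 kcal/mol, from 13.6 kcal/mol to 11.8 kcal/mol. And from the exo meta path? Going from the exo meta path to the endo ortho path lowers the barrier in electronic energy above the separated molecules at ωB97M-V/def2-TZVP//B3LYP-D3(BJ)/def2-SVP in the gas phase by 1.8 kcal/mol, from 13.6 kcal/mol to 11.8 kcal/mol. What about the two ortho paths, side by side? The barrier in electronic energy above the separated molecules at ωB97M-V/def2-TZVP//B3LYP-D3(BJ)/def2-SVP in the gas phase of the endo ortho path and that of the exo ortho path lie 0.8 kcal/mol apart, which counts as about the same. The endo ortho path and the exo ortho path lie too close to name a winner.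

What sets the saddle points apart, one question at a time? Do the endo and exo names separate the meta pair? The barrier in electronic energy above the separated molecules at ωB97M-V/def2-TZVP//B3LYP-D3(BJ)/def2-SVP in the gas phase on the endo meta path, 13.6 kcal/mol, and that on the exo meta path, 13.6 kcal/mol, are about the same. What do the two exo paths show across the fork? The barrier in electronic energy above the separated molecules at ωB97M-V/def2-TZVP//B3LYP-D3(BJ)/def2-SVP in the gas phase on the exo meta path, 13.6 kcal/mol, and that on the exo ortho path, 12.6 kcal/mol, are about the same. And where do the saddle points stand along their paths? The transition state is early in all four paths.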